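The question is how high the barrier of the step `CO[C:2]1=[CH:4][C:6](=O)[C@H:7]1c1ccco1>>CO/[C:2]([CH:4]=[C:6]=O)=[CH:7]\c1ccco1` lies, how long C6-C7 is at the transition state and where that transition state sits along the path.

On seeing the two structures the forecaster reasoned that C6-C7 would break and that the ring double bond between C2 and C4 would migrate. The four-membered ring of the reactant is made of C2, C4, C6 and C7. C2 carries the methoxy group and is doubly bonded to C4, C6 is the ring carbonyl carbon, and C7 is the one saturated ring carbon, bearing a hydrogen and the furyl group. In the open product C6-C4 rises to a double bond and C2-C7 rises to a double bond, while C4-C2 drops to a single bond. The product is a chain running from the ketene oxygen through C6, C4, C2 and C7 to the furan ring, with the methoxy group still on C2. As drawn, from left to right, this step is an electrocyclic ring opening of a cyclobutenone to a vinylketene.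

The first question is the barrier, and the reasoning begins at the groups on the ring. The forecaster argued that the opening of the four-membered ring and the gain of a conjugated open chain would supply the whole driving force. The forecaster reasoned that the methoxy group on C2 should feed electron density into the developing conjugated system. The forecaster expected that effect on the barrier to stay small because C2 would be neither end of the breaking bond. The forecaster thought the furyl group on C7 should matter more. The forecaster reasoned that C7 would take on radical-like or allylic character as the bond lengthened, and it reasoned that the furan ring would spread that character out. The forecaster concluded that the two groups should lower the barrier of a bare cyclobutenone opening. The forecaster judged that this opening should be within reach just above room temperature and should still not run by itself at room temperature.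

The second question concerns the breaking bond. The forecaster pictured the breaking of the bond and the shift of the double bonds running together. The forecaster concluded that C6-C7 at the transition state should be clearly stretched beyond a normal single bond.

The third question is the position of the saddle point. The forecaster expected the step to be moderately exothermic and strongly concerted. The forecaster inferred that the transition state should be central, neither early nor late.

The answer from the calculation starts with the energies. Barriers are counted from the minimum at the reactant end of the path; unless something else is named they are given in electronic energy, in the gas phase, at ωB97M-V/def2-TZVP//B3LYP-D3(BJ)/def2-SVP. The ring and the open chain differ by a reaction energy of 3.5 kcal/mol in electronic energy between the minima at the two ends of the path at ωB97M-V/def2-TZVP//B3LYP-D3(BJ)/def2-SVP in the gas phase. At this level the step is uphill between these minima, so the forecaster's guess that it would be moderately exothermic does not hold. The surrounding medium comes in next: going from the gas phase to the SMD (solvation model based on density) continuum model of acetonitrile at B3LYP-D3(BJ)/def2-SVP, in electronic energy, raises the barrier, counted from the minimum at the reactant end of the path, by 2.1 kcal/mol. For the second medium, going from the gas phase to the SMD (solvation model based on density) continuum model of toluene at B3LYP-D3(BJ)/def2-SVP, in electronic energy, raises the barrier, counted from the minimum at the reactant end of the path, by 1.5 kcal/mol. Across the levels tried, the barrier in electronic energy above the minimum at the reactant end of the path in the gas phase, always with the saddle point and the minima on both sides as optimised at B3LYP-D3(BJ)/def2-SVP, comes to 17.5 kcal/mol at B3LYP-D3(BJ)/def2-SVP, 16.4 kcal/mol at B3LYP-D3(BJ)/def2-TZVP, 21.7 kcal/mol at M06-2X/6-311+G(d,p), 20.7 kcal/mol at PBE0-D3(BJ)/def2-SVP and 22.7 kcal/mol at ωB97M-V/def2-TZVP. The blind forecast of 26.0 kcal/mol for the barrier in electronic energy above the minimum at the reactant end of the path at ωB97M-V/def2-TZVP//B3LYP-D3(BJ)/def2-SVP in the gas phase came out 3.3 kcal/mol too high.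

The geometry of the saddle point is the next matter. In the optimised structures the breaking bond runs from a C6-C7 distance of 1.60 Å at the reactant end of the path to a C6-C7 distance of 2.14 Å at the transition state. The forecast of 2.10 Å for C6-C7 came out 0.04 Å too short, which counts as a hit.

The electronic side of the step remains. Bond orders are Wiberg bond orders in the IAO basis and charges are IAO charges, at B3LYP-D3(BJ)/def2-SVP. The two ends of the breaking bond carry 0.37 e on C6 at the reactant end of the path and -0.19 e on C7. Next come 0.40 e on C6 at the transition state and -0.27 e on C7. The path runs in one stage. The saddle point has C6-C7 with a bond order of 0.38 at the transition state, and C6-C7 has covered 59% of the way to its product bond order. The other three bonds stand at C6-C4 with a bond order of 1.35, C2-C7 with a bond order of 1.21 and C4-C2 with a bond order of 1.33. As to where the saddle point lies on the path, the blind forecast that the transition state would be central holds: the saddle point is central.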